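`CC[C@H:1]1[CH2:8][CH:5]=[N:3]1`

A: The ethyl group sits on C1, which also bears one hydrogen and is a stereocentre as drawn.

B: And the atoms next to it?

A: C1 is bonded to N3 and to C8. N3 bears no hydrogen and no other group. C8 is a methylene carbon, and C5, joined to C8 and doubly bonded to N3, bears one hydrogen.

B: Show me the whole step.

A: The step as drawn is `CC[C@H:1]1[CH2:8][CH:5]=[N:3]1>>CC/[CH:1]=[N:3]\[CH:5]=[CH2:8]`. The left side is a ring of four atoms with one double bond in it. The right side is an open chain with two double bonds and no ring: C1 is joined to N3 by a double bond, N3 to C5 by a single bond, and C5 to C8 by a double bond.

B: Which bonds have to change?

A: C8-C1 breaks. In the same step C8-C5 rises to a double bond, N3-C1 rises to a double bond, and C5-N3 drops to a single bond. The ethyl group stays on C1, and C1 is no stereocentre on the right.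

A: As drawn, from left to right, this step is a four-electron ring opening of a 1-azetine.

B: Take me along the path, from the reactant end.

A: What follows is electronic energy at B3LYP-D3(BJ)/def2-SVP in the gas phase wherever nothing else is named, with each barrier counted from the minimum at the reactant end of the path. By bond order is meant the Wiberg bond order in the IAO basis. Watch C8-C1, the bond that breaks: at 4% of the stretch of the path in which the bonds change the electronic energy at B3LYP-D3(BJ)/def2-SVP in the gas phase is 14.7 kcal/mol above the minimum at the reactant end of the path, with C8-C1 at 1.79 Å (bond order 0.92).

B: Where does the transition state lie?

A: The transition state lies at 44% of the stretch of the path in which the bonds change, and judged by how far the bond changes have come, the transition state is central.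

B: How high is it?

A: The calculation gives a barrier of 36.7 kcal/mol in electronic energy above the minimum at the reactant end of the path at B3LYP-D3(BJ)/def2-SVP in the gas phase. Beside it stands a barrier of 40.0 kcal/mol in electronic energy above the minimum at the reactant end of the path at ωB97M-V/def2-TZVP//B3LYP-D3(BJ)/def2-SVP in the gas phase.

B: And the breaking bond, C8-C1: where along the stretch is it half changed?

A: C8-C1 is half changed at 47% of the stretch of the path in which the bonds change.

B: In how many stages do the bonds change?

A: Along the path the bonds change in one stage.

B: What has become of C8-C1 at a point beyond the transition state?

A: For C8-C1, at 75% of the stretch of the path in which the bonds change the electronic energy at B3LYP-D3(BJ)/def2-SVP in the gas phase is 23.7 kcal/mol above the minimum at the reactant end of the path, with C8-C1 at 2.42 Å (bond order 0.19). The point at 75% of that stretch is not the path's end: its energy stands 30.1 kcal/mol above the minimum at the product end of the path. The step comes with a -6.4 kcal/mol reaction energy in electronic energy between the minima at the two ends of the path at B3LYP-D3(BJ)/def2-SVP in the gas phase.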